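How far has each of the two hydrogens come at the saddle point where the amine hands both of them to the alkyne? The reaction as drawn is `C[C:7]#[C:9]C.C[NH:6][CH3:3]>>C[N:6]=[CH2:3].C/[CH:7]=[CH:9]\C`. The amine `CNC` gives up one hydrogen from nitrogen and one from a neighbouring methyl carbon. The alkyne `CC#CC` takes one hydrogen on each of its two inner carbons. What remains of the amine is the imine `C=NC`, and the alkyne is now the alkene `C/C=C\C`.

Four bonds to hydrogen are involved. C3-H3 breaks and H3-C7 forms. N6-H6 breaks and H6-C9 forms. Between the two donor atoms, C3-N6 rises to a double bond. Between the two acceptor atoms, C9-C7 drops to a double bond. Counting round H6, N6, C3, H3, C7 and C9, the reacting atoms form a ring of six atoms at the saddle point. Each alkyne carbon carries a methyl group, and N6 carries a further methyl group that takes no part. C7 and C9 have like surroundings, while the donor atoms differ: one is a carbon, the other a nitrogen.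

Where does each hydrogen sit between its old partner and its new one? The calculation places H3-C7 at 1.36 Å and H6-C9 at 1.47 Å and C3-H3 at 1.36 Å and N6-H6 at 1.20 Å at the transition state. Distances to carbon and to nitrogen are awkward to set side by side, and bond orders give a common scale. For what comes next, bond orders are Wiberg bond orders in the IAO basis and charges are IAO charges, at B3LYP-D3(BJ)/def2-SVP on the data set's geometries. For the hydrogen that comes from carbon, C3-H3 and H3-C7 are about equally far along at the transition state. In figures, C3-H3 has made 48% of its change in bond order at the transition state, and H3-C7 has made 47% of its change in bond order. For the hydrogen that comes from nitrogen, at the transition state, N6-H6 and H6-C9 are about equally far along. Here N6-H6 has made 38% of its change in bond order at the transition state, and H6-C9 has made 36% of its change in bond order.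

What of the two bonds in the ring that carry no hydrogen? The calculation gives a bond order of 1.31 for C3-N6 and a bond order of 2.24 for C9-C7. Does the saddle point look like the reactants or like the products? Over the whole set, the four forming and breaking bonds have made 42% of their change in bond order on average at the transition state, and the saddle point is central.

Do the two hydrogens carry charge as they sit between their partners? The calculation gives H3 with a charge of 0.11 e at the transition state and H6 with a charge of 0.19 e.

How high is the climb? For the energies, the level is B3LYP-D3/TZVP in the gas phase and the energies are given in electronic energy, unless something else is named; a barrier is counted from the separate reactants, each as the data set optimised it on its own. The energies are the RGD1 data set's own, at B3LYP-D3/TZVP; the set assigned the saddle point to this reaction with a trained classifier and reports no path followed from it at a DFT level; bond orders and charges are ours, at B3LYP-D3(BJ)/def2-SVP on the data set's geometries. The calculation gives a barrier of 40.9 kcal/mol in electronic energy at B3LYP-D3/TZVP in the gas phase (above the separate reactants, each as the data set optimised it on its own). How do the two sides compare? The calculation gives a reaction energy of -13.8 kcal/mol in electronic energy at B3LYP-D3/TZVP in the gas phase (between the molecules of the two sides, each as the data set optimised it on its own). For the way back, imine and alkene face a reverse barrier of 54.6 kcal/mol in electronic energy at B3LYP-D3/TZVP in the gas phase (above the separate products, each as the data set optimised it on its own).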